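`[CH:7]#[N+:8][NH-:5].c1coc([C:2]#[CH:9])n1>>c1coc(-[c:2]2[nH:5][n:8][cH:7][cH:9]2)n1`

`[CH:7]#[N+:8][NH-:5].c1cc([C:2]#[CH:9])ccn1>>c1cc(-[c:2]2[nH:5][n:8][cH:7][cH:9]2)ccn1`

The two reactions drawn here belong to one class: read from left to right, each is a 1,3-dipolar cycloaddition of a nitrile imine to an alkyne.

The oxazol-2-yl member and the 4-pyridyl member use the same dipole, the parent nitrile imine, and join it to a terminal alkyne in the same way. In the dipole, C7 carries one hydrogen and is triple-bonded to N8, which bears the formal positive charge; N8 is bonded to N5, which carries one hydrogen and the formal negative charge. In the alkyne, C9 is the end carbon with its hydrogen, and C2 is the inner carbon, triple-bonded to C9. Two new bonds form: C7-C9 and N5-C2. Nothing is drawn as breaking: C7-N8, C9-C2 and N8-N5 all stay, now as bonds of the new ring. The one change between the two reactions is the group on C2. In the oxazol-2-yl member it is a five-membered ring holding one oxygen and one nitrogen, attached through the carbon between those two atoms. In the 4-pyridyl member it is a six-membered ring holding one nitrogen, attached through the carbon opposite that nitrogen. Either way the group sits directly on C2, an atom that gains a bond. Each product is a pyrazole, a five-membered ring of C2, N5, N8, C7 and C9, with N5 keeping its hydrogen and the group on C2, next to N5.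

The geometries come from B3LYP-D3(BJ)/def2-SVP for both levels; both members' barriers are counted from the separated molecules; two barriers that lie 1.0 kcal/mol or less apart count as too close to call; the barriers are told in electronic energy, in the gas phase.

At M06-2X/def2-TZVP the barrier is 7.0 kcal/mol for the oxazol-2-yl member and 9.0 kcal/mol for the 4-pyridyl member: the two lie 2.0 kcal/mol apart, and the oxazol-2-yl member has the lower barrier.

The oxazol-2-yl member's barrier stands at 6.0 kcal/mol and the 4-pyridyl member's at 7.9 kcal/mol at ωB97M-V/def2-TZVP; the oxazol-2-yl member's is the lower by 1.9 kcal/mol.

The barriers move by -1.0 kcal/mol for the oxazol-2-yl member and by -1.1 kcal/mol for the 4-pyridyl member between M06-2X/def2-TZVP and ωB97M-V/def2-TZVP; taken as the 4-pyridyl member's barrier less the oxazol-2-yl member's, the gap is +2.0 kcal/mol at M06-2X/def2-TZVP and +1.9 kcal/mol at ωB97M-V/def2-TZVP, a move of 0.1 kcal/mol.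

Across 97 counted pairs of 120 reactions in this class, a barrier's move has a median size of 1.6 kcal/mol, a gap's move one of 0.2 kcal/mol, and eight of ten gaps move by no more than 0.6 kcal/mol; where the gap is called at M06-2X/def2-TZVP, in 60 pairs, the order holds at ωB97M-V/def2-TZVP in 56, turns in none and is too close to call in 4; this pair is among those counted.

As for a further pair of this class, take the gap at M06-2X/def2-TZVP as the estimate of the gap at ωB97M-V/def2-TZVP, usually to within 0.6 kcal/mol; a barrier by itself moves by 1.6 kcal/mol in the median, at least twice as far as a gap (0.2 kcal/mol); how true either level is lies outside these numbers.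

For this pair the gap's move is 0.1 kcal/mol: within the 0.6 kcal/mol of eight in ten; and the order stands: the lower barrier is the oxazol-2-yl member's at M06-2X/def2-TZVP and at ωB97M-V/def2-TZVP.

How often such an estimate holds was counted on some computed cases of the class; for further cases it may hold less often.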